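I begin with the drawing that the forecaster saw: `COC(=O)[N-:6][N+:5](C)=[CH2:3].FC(F)(F)[C:1]#[CH:2]>>COC(=O)[N:6]1[N:5](C)[CH2:3][C:1](C(F)(F)F)=[CH:2]1`. The forecaster thought of one ring closing in one step. As drawn, from left to right, this step is a 1,3-dipolar cycloaddition of an azomethine imine to an alkyne. Partner A is `[CH2:3]=[N+:5](C)[N-:6]C(=O)OC`, which bears C3, N5 and N6, and partner B is `[CH:2]#[C:1]C(F)(F)F`, which bears C1 and C2.

I read the drawing before anything else. N6 carries the formal negative charge and the ester group. N5 carries the formal positive charge and a methyl group, and it is double-bonded to C3. C1 bears the trifluoromethyl group and is triple-bonded to C2, which bears a hydrogen. Two bonds must form: C3-C1 and N6-C2. C3-N5 drops to a single bond. C1-C2 drops to a double bond. The drawn product holds a five-membered ring.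

Now the forecaster's reasoning, step by step. The forecaster reasoned that the anionic nitrogen would carry much of the electron density of the dipole. It expected the ester group to temper that nitrogen. The forecaster thought the trifluoromethyl group would make the alkyne electron-poor and lower its empty orbital. It reasoned that electron flow from partner A to partner B would dominate the addition. That orbital match was expected to keep the barrier down. The forecaster reasoned that the new single bonds would release much energy. It concluded that the transition state would be central.

The two new bonds came next. The forecaster judged C1 to be the more polarized site. It thought of C3 as the softer end. It expected C3-C1 to be the shorter of the two at the transition state. It expected N6-C2 to be the longer, because the ester-conjugated nitrogen should engage later.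

I turn to the calculation, and I take the height of the climb to begin with. Here I fix the terms: here the level is ωB97M-V/def2-TZVP//B3LYP-D3(BJ)/def2-SVP in the gas phase, energies are told in electronic energy and a barrier is measured from the separated molecules, save where something else is named. The climb from the complex comes out as a 7.3 kcal/mol barrier in electronic energy above the complex of the two partners at ωB97M-V/def2-TZVP//B3LYP-D3(BJ)/def2-SVP in the gas phase. From the separated pair, the calculation has a 0.4 kcal/mol barrier in electronic energy above the separated molecules at ωB97M-V/def2-TZVP//B3LYP-D3(BJ)/def2-SVP in the gas phase. The blind forecast of 13.0 kcal/mol for the barrier in electronic energy above the separated molecules at ωB97M-V/def2-TZVP//B3LYP-D3(BJ)/def2-SVP in the gas phase was 12.6 kcal/mol too high.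

I commit to that height and ask about the whole step. For the two ends of the reaction the calculation gives a -75.3 kcal/mol reaction energy in electronic energy between the separate, relaxed molecules of the two sides at ωB97M-V/def2-TZVP//B3LYP-D3(BJ)/def2-SVP in the gas phase.

What does the saddle point cost each molecule? The electronic distortion energy of partner A at B3LYP-D3(BJ)/def2-SVP in the gas phase, 6.1 kcal/mol, and that of partner B, 6.3 kcal/mol, are about the same. Against those costs stands an electronic interaction energy of -16.9 kcal/mol between the two distorted partners at the transition state at B3LYP-D3(BJ)/def2-SVP in the gas phase. The frontier orbitals are the next thing I check. The gap from the HOMO of partner B to the LUMO of partner A at B3LYP-D3(BJ)/def2-SVP, 7.3 eV, is larger than the gap from the HOMO of partner A to the LUMO of partner B at B3LYP-D3(BJ)/def2-SVP, 5.7 eV.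

Now the geometry, one bond at a time. The optimised structure has C3-C1 at 2.40 Å at the transition state. The forecast of 2.22 Å for C3-C1 was 0.18 Å too short. The other new bond appears as N6-C2 at 2.20 Å. The forecast of 2.35 Å for N6-C2 was 0.15 Å too long, which counts as a hit. But the guess that C3-C1 would be the shorter of the two does not hold: N6-C2 is the shorter at the transition state. For scale, I want the finished bonds as well. The path ends with C3-C1 at 1.51 Å at the product end of the path and N6-C2 at 1.39 Å.

Next I need a measure of electrons and bonds. For this text, charges are IAO charges and bond orders are Wiberg bond orders in the IAO basis, at B3LYP-D3(BJ)/def2-SVP. I start with the nitrogen end of the dipole. The path opens with a charge of -0.38 e on N6 at the reactant end of the path and reaches a charge of -0.30 e on N6 at the transition state. Then I look at the alkyne carbon that meets C3. The path opens with a charge of -0.12 e on C1 at the reactant end of the path and reaches a charge of -0.17 e on C1 at the transition state.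

How far have the bonds come? The saddle point carries a C3-C1 bond order of 0.22 and an N6-C2 bond order of 0.27. The two drawn multiple bonds stand at a C3-N5 bond order of 1.49 and a C1-C2 bond order of 2.56. C3-C1 has covered 21% of the way to its product bond order. N6-C2 has covered 22% of the way to its product bond order. On average the two forming bonds stand at 21% of their change in bond order. At the transition state, N6-C2 and C3-C1 are about equally far along. Along the path the bonds change in one stage.

On the look of the transition state, the blind forecast that the transition state would be central does not hold: the saddle point is early.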